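`COC(=O)[C:6]1=[C:7](c2ccc(C#N)cc2)[CH2:9][C:4](=[O:5])[CH2:3]1`

Look at C9-C4 and C3-C4 in `COC(=O)[C:6]1=[C:7](c2ccc(C#N)cc2)[CH2:9][C:4](=[O:5])[CH2:3]1>>COC(=O)[C:6]([C:7](c1ccc(C#N)cc1)=[CH2:9])=[CH2:3].[C-:4]#[O+:5]`: what has to be broken here, and what has to be made? The step drawn here, read from left to right, is a cheletropic loss of carbon monoxide from a cyclic ketone to a diene. Both of those bonds break. On the left you have `COC(=O)[C:6]1=[C:7](c2ccc(C#N)cc2)[CH2:9][C:4](=[O:5])[CH2:3]1`, a ketone with a five-membered ring. In it, C4 carries the carbonyl oxygen O5 and has C3 and C9 as its ring neighbours. C3 and C9 are methylene carbons, each with two hydrogens. C3 is bonded on to C6, C9 is bonded on to C7, and C6 and C7 share the carbon-carbon double bond of the ring. What sits on that double bond? C6 bears the methyl ester group, and C7 bears a phenyl ring with a cyano group at its para position. On the right you have two molecules. One is `[C-:4]#[O+:5]`, carbon monoxide, made of C4 and O5 alone, drawn with a triple bond between them, a formal negative charge on C4 and a formal positive charge on O5. The other is the diene `[CH2:3]=[C:6]([C:7](=[CH2:9])c1ccc(C#N)cc1)C(=O)OC`, an open chain of four carbons in the sequence C3, C6, C7, C9, with C3 and C9 as its methylene ends. What is new in that chain? C9-C7 rises to a double bond, C6-C3 rises to a double bond, and C7-C6 drops to a single bond. Is a link needed between atoms that were apart in the ketone? No: the drawing has none. The energies are electronic, in the gas phase; each reaction energy is taken between the separate, relaxed molecules of the two sides; the geometries come from B3LYP-D3(BJ)/def2-SVP and stay the same at both levels. From B3LYP-D3(BJ)/def2-SVP to B3LYP-D3(BJ)/def2-TZVP this step's reaction energy goes from 32.6 kcal/mol to 25.7 kcal/mol, a shift of -6.9 kcal/mol. Over 454 counted steps of this class, shifts run from -6.9 kcal/mol to -5.6 kcal/mol in eight cases of ten, with a median of -6.3 kcal/mol; among those counted, this step lies at the lower end of that span. For a further step of this class, take 6.3 kcal/mol off its reaction energy at B3LYP-D3(BJ)/def2-SVP to estimate the one at B3LYP-D3(BJ)/def2-TZVP, give or take 0.7 kcal/mol (how far the span above reaches from its median); it is the shift's spread that the margin measures: how near either level comes to the true value is another matter. On this step: 32.6 kcal/mol less 6.3 kcal/mol gives 26.3 kcal/mol, where B3LYP-D3(BJ)/def2-TZVP gives 25.7 kcal/mol, 0.6 kcal/mol away, inside the margin.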